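The forecaster judged nitrous oxide a very poor dipole on seeing `[N-:6]=[N+:5]=[O:7].COC[CH:8]=[CH2:9]>>COC[C@@H:8]1[O:7][N:5]=[N:6][CH2:9]1`, and it reasoned that such a molecule would be stable and weakly polarizable. As drawn, from left to right, this step is a 1,3-dipolar cycloaddition of nitrous oxide to an alkene. Partner A is `[N-:6]=[N+:5]=[O:7]`, which bears N5, N6 and O7, and partner B is `[CH2:9]=[CH:8]COC`, which bears C8 and C9. C8 carries the methoxymethyl group and C9 is the terminal methylene of the double bond. Two bonds form, O7-C8 and N6-C9, while O7-N5 and C8-C9 each drop to a single bond. The product is a ring of five atoms, which run C8, O7, N5, N6 and C9.

The forecaster reasoned that the frontier orbitals of nitrous oxide would sit far from those of a simple alkene, so the barrier should be high. The methoxymethyl group on C8 was thought to be only mildly donating and out of conjugation with the alkene. That group should neither lower the barrier strongly nor change the basic picture. The forecaster reasoned that N6 would be the more nucleophilic end of the molecule (probably a mistake, as in nitrous oxide that end is the oxygen) and the more reactive one, and that it would attack the terminal carbon C9. The oxygen end should lag as it bonds to the substituted carbon C8. N6-C9 should therefore be the shorter distance at the transition state and O7-C8 the longer. The forecaster judged the step to be fairly exothermic with a high barrier. It reasoned that both forming bonds would still be long against their final single-bond lengths, and it concluded that the transition state would be central, neither early nor late.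

The account of the calculation begins with the geometry of the saddle point, moves on to bond orders and charges, and closes with the energies. In the calculation, the path has a single stage, and the saddle point has a single imaginary frequency of 452i cm-1. Of the stretching of the two forming bonds in the imaginary mode, O7-C8 makes up 42%, and of the stretching of the two forming bonds in the imaginary mode, N6-C9 makes up 58%. At this point the reacting atoms form a ring of five atoms, and its two new contacts can be taken one at a time.

The optimised structure has an O7-C8 distance of 2.08 Å at the transition state. The forecast of 2.25 Å for O7-C8 came out 0.17 Å too long. The second contact appears as an N6-C9 distance of 2.00 Å. The forecast of 2.05 Å for N6-C9 came out 0.05 Å too long, which counts as a hit. For scale, the ring itself has an O7-C8 distance of 1.44 Å at the product end of the path and an N6-C9 distance of 1.47 Å.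

A bond order gives a second measure of the same two contacts. Charges are IAO charges and bond orders are Wiberg bond orders in the IAO basis, at B3LYP-D3(BJ)/def2-SVP. The structure at the saddle point carries O7-C8 with a bond order of 0.33 at the transition state and N6-C9 with a bond order of 0.45. The bonds that the partners bring with them stand at O7-N5 with a bond order of 1.39, C8-C9 with a bond order of 1.48 and N6-N5 with a bond order of 2.09. Set against the two ends of the path, O7-C8 has made 36% of its change in bond order, and N6-C9 has made 46% of its change in bond order. On average the two forming bonds stand at 41% of their change in bond order. The blind forecast that the transition state would be central holds: the transition state is central.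

Where the charge sits is a separate question from how far the bonds have come. Partner B has given up 0.15 e of charge at the transition state, and partner A has taken up 0.15 e of charge at the transition state. One atom to watch is C8, with -0.14 e on C8 at the reactant end of the path and then -0.08 e on C8 at the transition state.

The energies remain. The setting, unless another is named: electronic energy, ωB97M-V/def2-TZVP//B3LYP-D3(BJ)/def2-SVP, the gas phase, with a barrier measured from the complex of the two partners. The step as a whole comes with a reaction energy of -9.3 kcal/mol in electronic energy between the minima at the two ends of the path at ωB97M-V/def2-TZVP//B3LYP-D3(BJ)/def2-SVP in the gas phase. Reshaping the partners for the saddle point has its own price: the electronic distortion energy of partner B at B3LYP-D3(BJ)/def2-SVP in the gas phase, 8.4 kcal/mol, is smaller than that of partner A, 34.3 kcal/mol. Opposite that price stands an electronic interaction energy of -19.6 kcal/mol between the two distorted partners at the transition state at B3LYP-D3(BJ)/def2-SVP in the gas phase. One figure for the climb is a barrier that comes to 23.2 kcal/mol in electronic energy above the separated molecules at B3LYP-D3(BJ)/def2-SVP in the gas phase. The figure in the home setting of this discussion is a barrier that comes to 30.4 kcal/mol in electronic energy above the complex of the two partners at ωB97M-V/def2-TZVP//B3LYP-D3(BJ)/def2-SVP in the gas phase. The blind forecast of 28.0 kcal/mol for the barrier in electronic energy above the complex of the two partners at ωB97M-V/def2-TZVP//B3LYP-D3(BJ)/def2-SVP in the gas phase came out 2.4 kcal/mol too low.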